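The question: for `CC(C)[C@@H:4]1[C:8](=O)[CH:6]=[C:9]1C(F)(F)F>>CC(C)/[CH:4]=[C:9](/C(F)(F)F)[CH:6]=[C:8]=O`, how high is the barrier, and how far does that number differ from one level of theory to the next?

The bond that has to break is C8-C4, the ring bond between the carbonyl carbon C8 and C4, the carbon that carries the isopropyl group. No bond has to form between atoms that start apart. What has to be made is double-bond character along the remaining chain. C8-C6 rises to a double bond, which gives the ketene end of the product, with C8 keeping its oxygen. C9-C4 rises to a double bond, and C6-C9 drops to a single bond. The trifluoromethyl group stays on C9. The reactant holds a four-membered ring, and the product holds none.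

The step drawn here, read from left to right, is an electrocyclic ring opening of a cyclobutenone to a vinylketene.

The saddle point of this step and the minima on both sides were optimised at B3LYP-D3(BJ)/def2-SVP in the gas phase. Every other level here is a single point on those geometries. Three things are open. How high is the barrier at each level? How much energy separates the two minima at each level? What shift does each level bring against the geometry's own level?

As for the energies, what follows is electronic energy at B3LYP-D3(BJ)/def2-SVP in the gas phase wherever nothing else is named, with each barrier counted from the minimum at the reactant end of the path. The opening of the ring costs a 28.6 kcal/mol barrier in electronic energy above the minimum at the reactant end of the path at B3LYP-D3(BJ)/def2-SVP in the gas phase. The first single point, with the dispersion term taken off, gives a 28.9 kcal/mol barrier in electronic energy above the minimum at the reactant end of the path at B3LYP/def2-SVP//B3LYP-D3(BJ)/def2-SVP in the gas phase. The second keeps that term, changes the basis set and returns a 26.7 kcal/mol barrier in electronic energy above the minimum at the reactant end of the path at B3LYP-D3(BJ)/def2-TZVP//B3LYP-D3(BJ)/def2-SVP in the gas phase. The third single point brings a second functional and another basis set, and it arrives at a 32.3 kcal/mol barrier in electronic energy above the minimum at the reactant end of the path at M06-2X/6-31G(d)//B3LYP-D3(BJ)/def2-SVP in the gas phase. The fourth pairs that second functional with the basis set of the second single point and gives a 30.7 kcal/mol barrier in electronic energy above the minimum at the reactant end of the path at M06-2X/def2-TZVP//B3LYP-D3(BJ)/def2-SVP in the gas phase.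

Now the two ends of the path, in the same order of levels. The calculation starts from a reaction energy in electronic energy between the minima at the two ends of the path at B3LYP-D3(BJ)/def2-SVP in the gas phase that comes to -5.7 kcal/mol. Next comes a reaction energy in electronic energy between the minima at the two ends of the path at B3LYP/def2-SVP//B3LYP-D3(BJ)/def2-SVP in the gas phase that comes to -5.6 kcal/mol. Then comes a reaction energy in electronic energy between the minima at the two ends of the path at B3LYP-D3(BJ)/def2-TZVP//B3LYP-D3(BJ)/def2-SVP in the gas phase that comes to -8.9 kcal/mol. The third single point has a reaction energy in electronic energy between the minima at the two ends of the path at M06-2X/6-31G(d)//B3LYP-D3(BJ)/def2-SVP in the gas phase that comes to -3.4 kcal/mol, and the fourth has a reaction energy in electronic energy between the minima at the two ends of the path at M06-2X/def2-TZVP//B3LYP-D3(BJ)/def2-SVP in the gas phase that comes to -7.0 kcal/mol.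

The shifts in the barrier come in that order too, each counted against the geometry's own level. At B3LYP-D3(BJ)/def2-SVP, in electronic energy, the D3(BJ) dispersion term moves the barrier, counted from the minimum at the reactant end of the path, by 0.3 kcal/mol, which counts as about the same. Next, in electronic energy in the gas phase, the change from B3LYP-D3(BJ)/def2-SVP to B3LYP-D3(BJ)/def2-TZVP//B3LYP-D3(BJ)/def2-SVP lowers the barrier, counted from the minimum at the reactant end of the path, by 1.9 kcal/mol. Then, in electronic energy in the gas phase, the change from B3LYP-D3(BJ)/def2-SVP to M06-2X/6-31G(d)//B3LYP-D3(BJ)/def2-SVP raises the barrier, counted from the minimum at the reactant end of the path, by 3.7 kcal/mol. Finally, in electronic energy in the gas phase, the change from B3LYP-D3(BJ)/def2-SVP to M06-2X/def2-TZVP//B3LYP-D3(BJ)/def2-SVP raises the barrier, counted from the minimum at the reactant end of the path, by 2.1 kcal/mol.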